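`O=c1o[cH:1][cH:5][cH:2][c:4]1F.CS[C:3]#[CH:6]>>CS[C:3]1=[CH:6][C@H:1]2OC(=O)[C@:4]1(F)[CH:2]=[CH:5]2`

`O=c1o[cH:1][cH:5][cH:2][c:4]1Cl.CS[C:3]#[CH:6]>>CS[C:3]1=[CH:6][C@@H:1]2OC(=O)[C@@:4]1(Cl)[CH:2]=[CH:5]2`

One class holds both reactions shown: taken from left to right as drawn, either one is a Diels-Alder reaction of a 2-pyrone with an alkyne.

The fluoro member has a fluorine atom on C4 of the pyrone and the chloro member has a chlorine atom there; nothing else differs between the two reactions. On the left-hand side of each stand two separate molecules: the pyrone, with hydrogens on C1, C5 and C2, and the alkyne, with a methylthio group on C3 and a hydrogen on C6. On the right-hand side stands one bridged molecule. It has two bonds that the left-hand side lacks, C4-C3 and C1-C6, and these tie the two alkyne carbons to the two ends of the four-carbon stretch of the pyrone ring. No link between two atoms is gone; the multiple bonds are redrawn. C4-C2 drops to a single bond, and C5-C1 drops to a single bond. C2-C5 rises to a double bond. C3-C6, triple on the left, is a double bond on the right. C1 and C4 are now joined by three bridges: C5 and C2, C6 and C3, and the ring oxygen with the carbonyl carbon. The fluorine or chlorine stands on C4 on both sides, directly on an atom of the new bond C4-C3.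

Lower means further towards the negative; at 1.0 kcal/mol or less apart, two reaction energies are too close to call; the four reaction energies are computed at B3LYP-D3(BJ)/def2-SVP for the gas phase; structures are not part of the comparison: reactants and products are those of B3LYP-D3(BJ)/def2-SVP, and so are the harmonic frequencies; either member's reaction energy is a difference between the separate, relaxed molecules of the two sides: right-hand side less left-hand side; in the zero-point-corrected energy each molecule's electronic energy is raised by the zero-point energy of its harmonic vibrations.

In electronic energy the reaction energy of the fluoro member is -39.2 kcal/mol and that of the chloro member -36.2 kcal/mol: a difference of 3.0 kcal/mol, and the fluoro member lies lower.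

The reaction energies in the zero-point-corrected energy are -35.3 kcal/mol (the fluoro member) and -32.4 kcal/mol (the chloro member): the fluoro member is lower in reaction energy by 2.9 kcal/mol.

The difference, the chloro member's reaction energy less the fluoro member's, is itself a reaction energy: that of a formal exchange, the chloro member's reaction run forwards and the fluoro member's run backwards.

The shifts from electronic energy to the zero-point-corrected energy are +3.9 kcal/mol (the fluoro member) and +3.8 kcal/mol (the chloro member); the difference between the two changes by 0.1 kcal/mol, from +3.0 kcal/mol to +2.9 kcal/mol.

Within the class (550 counted pairs from 320 reactions), a pair's difference changes by a median of 0.2 kcal/mol, against 4.2 kcal/mol for a reaction energy alone, both as sizes; in eight pairs out of ten the change is 0.6 kcal/mol or less; a lower member can be named in electronic energy in 430 pairs: in the zero-point-corrected energy the same member is lower in 407, the other in none, and the call is too close in 23; this pair was itself counted for the class.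

In the case of one more pair from this class, the difference in electronic energy serves as the estimate in the zero-point-corrected energy, to within 0.6 kcal/mol eight times out of ten; the ranking is kept in 407 of 430 ranked pairs; a difference changes by 0.2 kcal/mol in the median, a reaction energy on its own shifts by 4.2 kcal/mol: at least twice as much; the counts compare one setting with the other and give no verdict on the harmonic treatment.

The rule, applied to this pair, misses by 0.1 kcal/mol, within the 0.6 kcal/mol allowed; the fluoro member stays the lower member, in electronic energy and in the zero-point-corrected energy.

How often such an estimate holds was counted on some computed cases of the class; for further cases it may hold less often.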